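`N#[C:9][NH:15][C:1](O)=[O:6]` is the starting material of the first reaction, and `C#[C:14][CH:8]([OH:2])[NH:12][C:13](C)=[O:7]` is the starting material of the second reaction. Both are small open-chain molecules. Each is built around a nitrogen that carries one hydrogen and is bonded to a carbonyl carbon.

Here is the first reaction in full: `N#[C:9][NH:15][C:1](O)=[O:6]>>[H]/[N:15]=[C:1](\O)[O:6][C:9]#N`. The starting molecule is a carbamic acid with a cyano group on its nitrogen. N15 carries a hydrogen, the cyano carbon C9 and the carboxyl carbon C1. C1 in turn carries a hydroxyl group and the carbonyl oxygen O6. In the drawing the cyano group changes its seat. C9-O6 forms and N15-C9 breaks. N15-C1 rises to a double bond, and C1-O6 drops to a single bond. The hydroxyl group on C1 and the hydrogen on N15 stay where they are, and the triple bond of the cyano group is drawn unchanged. At the end C1 is an imine carbon, double-bonded to N15, with the hydroxyl group and an oxygen-bound cyano group on it. The carbonyl group of the start is gone. At the transition state the reacting atoms C9, N15, C1 and O6 form a ring of four atoms.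

The second reaction is `C#[C:14][CH:8]([OH:2])[NH:12][C:13](C)=[O:7]>>C#[C:14][C:13](C)([OH:7])[NH:12][CH:8]=[O:2]`. Its starting molecule is an acetamide whose nitrogen N12 carries a hydrogen and the carbon C8. C8 bears a hydrogen, a hydroxyl group made of O2 and H2, and an ethynyl group attached through C14. The other neighbour of N12 is the amide carbon C13, with its methyl group and the carbonyl oxygen O7. Two things move in this drawing. The ethynyl group goes from one carbon to the other: C13-C14 forms and C8-C14 breaks. The hydrogen goes from oxygen to oxygen: O7-H2 forms and O2-H2 breaks. C8-O2 rises to a double bond, and C13-O7 drops to a single bond. At the end C8 is a formyl carbon on N12. C13 is now a saturated carbon with four neighbours: the methyl group, the new hydroxyl group, the ethynyl group and N12. The acetamide has become a formamide, and the carbon that bears hydroxyl and ethynyl now stands on the opposite flank of the nitrogen.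

Read side by side, the drawings have several things in common. In each, a group with a triple bond leaves one atom and lands on the atom two bonds along the chain. In each, a carbonyl oxygen ends up singly bonded and a new double bond appears elsewhere. In each, the nitrogen keeps its hydrogen. The drawings also part ways. In the first reaction the cyano group travels from nitrogen to oxygen, and the new double bond runs from carbon to nitrogen. In the second reaction the ethynyl group travels from carbon to carbon with the nitrogen in between, and the new double bond is a fresh carbonyl group. In the first reaction one bond forms and one breaks; in the second reaction two bonds form and two break.

On the count of molecules and on hydrogen, in the second reaction a hydrogen is among the atoms whose bonds form or break, in the first reaction none is; both start from one molecule and end as one. The two differ in much else besides, which the drawings make plain.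

How high is each barrier, and what does it come to in each of the five kinds of energy?

All barriers here stand at ωB97M-V/def2-TZVP on geometries from B3LYP-D3(BJ)/def2-SVP in the gas phase; each barrier is counted from the minimum at the reactant end of the path. The frequencies at B3LYP-D3(BJ)/def2-SVP give the zero-point and thermal terms; the temperature is 298.15 K. The barrier of the first reaction, kind by kind, in kcal/mol: 65.9 (electronic energy), 64.4 (with zero-point energy), 64.1 (enthalpy), 65.0 (free energy, harmonic, 1 atm), 65.0 (free energy, low modes after Grimme, 1 M). For the second reaction, in kcal/mol: 67.4 in electronic energy, 65.0 with zero-point energy, 64.9 as an enthalpy, 65.0 as a free energy (harmonic, 1 atm), 65.0 as a free energy (low modes after Grimme, 1 M).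

What does the zero-point energy do to each? In the calculation, zero-point energy shifts the second reaction's barrier by -2.4 kcal/mol and the first reaction's by -1.5 kcal/mol; 0.9 kcal/mol lies between the two steps, and the lower one is the second reaction's. For the thermal step that comes next, from enthalpy to free energy (harmonic, 1 atm) the first reaction's barrier shifts by +0.9 kcal/mol and the second's by +0.1 kcal/mol: the two steps are about the same. Then the standard state changes. Moving the standard state from 1 atm to 1 M leaves both free-energy barriers as they are: in each reaction one species goes in and one saddle point comes out.

How do the two zero-point steps stand among other computed reactions of their own sort? Set against other calculations, -1.5 kcal/mol is the first reaction's zero-point step; the 4,051 computed reactions from one molecule with no hydrogen among the atoms whose bonds form or break have a median of -1.8 kcal/mol, with the first tenth at -3.3 kcal/mol and the last at -0.8 kcal/mol: it lies between the two tenths. Within its own group of calculations, the second reaction's zero-point step, -2.4 kcal/mol, lies above the last tenth of the 2,900 computed reactions from one molecule with a hydrogen among the atoms whose bonds form or break: median -3.7 kcal/mol, first and last tenth -5.5 kcal/mol and -2.6 kcal/mol.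

Where does all this leave the two barriers relative to each other? From one end of the series to the other, in electronic energy the second reaction's barrier is the higher by 1.5 kcal/mol; in free energy (low modes after Grimme, 1 M) the two are equal: the gap has closed. On the zero-point step itself, as in 81 of 100 pairs of this kind, the reaction with a hydrogen among the atoms whose bonds form or break has the lower zero-point step.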